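The same two molecules, the diene `C/[CH:1]=[CH:8]\[CH:3]=[CH2:9]` and the aldehyde `CC(=O)OC[CH:4]=[O:5]`, can join along four paths, and every path closes a six-membered ring that holds one oxygen atom. In the diene, C1 carries the methyl group and C9 is the methylene end. In the aldehyde, C4 carries the acetoxymethyl group and is double-bonded to O5. The paths part first over which diene end meets which atom of the aldehyde. On the meta paths, drawn here for the endo case as `C/[CH:1]=[CH:8]\[CH:3]=[CH2:9].CC(=O)OC[CH:4]=[O:5]>>CC(=O)OC[C@H:4]1[CH2:9][CH:3]=[CH:8][C@H:1](C)[O:5]1`, C9-C4 forms and C1-O5 forms. The ring oxygen then sits between the carbon with the methyl group and the carbon with the acetoxymethyl group. On the ortho paths, drawn for the endo case as `C/[CH:1]=[CH:8]\[CH:3]=[CH2:9].CC(=O)OC[CH:4]=[O:5]>>CC(=O)OC[C@@H:4]1[C@@H:1](C)[CH:8]=[CH:3][CH2:9][O:5]1`, C1-C4 forms and C9-O5 forms. The two substituted carbons are then ring neighbours, and O5 is joined to the methylene carbon. In the meta pairing, C4-O5 drops to a single bond and C3-C8 rises to a double bond, while C9-C3 and C8-C1 drop to single bonds.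

Each pairing also goes by two names, endo and exo, and these lead to different stereoisomers. The endo meta path ends in `CC(=O)OC[C@H]1CC=C[C@H](C)O1`, the exo meta path in `CC(=O)OC[C@@H]1CC=C[C@H](C)O1`, the endo ortho path in `CC(=O)OC[C@H]1OCC=C[C@@H]1C` and the exo ortho path in `CC(=O)OC[C@@H]1OCC=C[C@@H]1C`. At all four transition states the reacting atoms form a ring of six atoms. Three questions stand open. How far have the new bonds come at each transition state? How high is each barrier? Does the energy of the products go with those barriers?

For the new bonds, note that the bond orders are of Wiberg's kind, in the IAO basis and the charges are IAO charges, at B3LYP-D3(BJ)/def2-SVP. In the endo meta arrangement, C9-C4 stands at 46% of its change in bond order at the transition state of the endo meta path, and C1-O5 stands at 33% of its change in bond order. In the exo meta arrangement, C9-C4 stands at 44% of its change in bond order at the transition state of the exo meta path, and C1-O5 stands at 33% of its change in bond order. The ortho pairing puts other atoms into the new bonds. In its endo arrangement, C1-C4 stands at 48% of its change in bond order at the transition state of the endo ortho path, and C9-O5 stands at 37% of its change in bond order. In its exo arrangement, C1-C4 stands at 46% of its change in bond order at the transition state of the exo ortho path, and C9-O5 stands at 38% of its change in bond order.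

The next question is the height of these four saddle points, and here energies are given in electronic energy at ωB97M-V/def2-TZVP//B3LYP-D3(BJ)/def2-SVP in the gas phase and a barrier is counted from the separated molecules, unless something else is named. The calculation arrives at this row: in rising order of the barrier in electronic energy above the separated molecules at ωB97M-V/def2-TZVP//B3LYP-D3(BJ)/def2-SVP in the gas phase: the endo meta path, 26.1 kcal/mol; the endo ortho path, 27.4 kcal/mol; the exo meta path, 28.6 kcal/mol; the exo ortho path, 30.1 kcal/mol. The endo meta path is favoured over the endo ortho path, of the paths computed, and the barrier in electronic energy above the separated molecules at ωB97M-V/def2-TZVP//B3LYP-D3(BJ)/def2-SVP in the gas phase of the endo ortho path lies 1.3 kcal/mol above that of the endo meta path. Within the meta pairing, the barrier in electronic energy above the separated molecules at ωB97M-V/def2-TZVP//B3LYP-D3(BJ)/def2-SVP in the gas phase of the exo meta path lies 2.5 kcal/mol above that of the endo meta path. Across both differences, the barrier in electronic energy above the separated molecules at ωB97M-V/def2-TZVP//B3LYP-D3(BJ)/def2-SVP in the gas phase of the exo ortho path lies 4.0 kcal/mol above that of the endo meta path.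

What sets the transition states apart? One question is where each stands along its path. The transition state of the endo meta path is early, and the transition state of the exo meta path is early. For the ortho pairing, the transition state of the endo ortho path is central, and the transition state of the exo ortho path is central.

A second question concerns the charges on the diene ends. The endo meta structure carries -0.30 e on C9 at the transition state of the endo meta path and 0.03 e on C1. The exo meta structure carries -0.30 e on C9 at the transition state of the exo meta path and 0.04 e on C1. The endo ortho structure carries -0.14 e on C1 at the transition state of the endo ortho path and -0.13 e on C9. The exo ortho structure carries -0.15 e on C1 at the transition state of the exo ortho path and -0.12 e on C9.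

The four products come next. In rising order of the reaction energy in electronic energy between the separate, relaxed molecules of the two sides at ωB97M-V/def2-TZVP//B3LYP-D3(BJ)/def2-SVP in the gas phase: the exo meta path, -31.0 kcal/mol, and the endo meta path, -30.3 kcal/mol, about the same; the exo ortho path, -28.3 kcal/mol, and the endo ortho path, -27.6 kcal/mol, about the same. Does the reaction energy go along with the barrier here? Among the four paths, in three of the four pairs that differ in both, the lower barrier in electronic energy above the separated molecules at ωB97M-V/def2-TZVP//B3LYP-D3(BJ)/def2-SVP in the gas phase goes with the lower reaction energy between the separate, relaxed molecules of the two sides, in the other one with the higher; in two further pairs the barrier differs though the reaction energy does not.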